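Where along its path does the saddle point of `C/[C:3](=[CH:7]/[C:8](C(F)(F)F)=[O:5])[O:6][C:4](=O)c1ccncc1>>C[C:3](/[CH:7]=[C:8](/C(F)(F)F)[O:5][C:4](=O)c1ccncc1)=[O:6]` lie, and does this step go with the others of its class?

Let us start with the bonds that have to be made and broken: O5-C4 forms and O6-C4 breaks. As drawn, from left to right, this step is a 1,5-shift of an acyl group between the two oxygens of an enol ester of a 1,3-dicarbonyl compound.

Now let us go through the reactant, `C/[C:3](=[CH:7]/[C:8](=[O:5])C(F)(F)F)[O:6][C:4](=O)c1ccncc1`, atom by atom. C3 carries a methyl group, and it is joined to O6 by a single bond and to C7 by a double bond. C7 bears one hydrogen and links C3 to C8. C8 carries the trifluoromethyl group and is a carbonyl carbon, with O5 as its carbonyl oxygen. O6 holds the acyl group through C4. C4 has a carbonyl oxygen of its own, which carries no label here, and a pyridine ring as its other substituent. That ring has six atoms, one of them nitrogen, and it is attached through the ring carbon opposite the nitrogen.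

Read the labelled atoms in a line and you have a chain of five: O6, C3, C7, C8, O5. The acyl group starts on one end of this chain and finishes on the other. One end carries the methyl group on its carbon, and the other end carries the trifluoromethyl group on its carbon.

Next, the product, `C[C:3](=[O:6])/[CH:7]=[C:8](\[O:5][C:4](=O)c1ccncc1)C(F)(F)F`. Here C4 sits on O5, and O5 is joined to C8 by a single bond. O6 is a ketone oxygen on C3, which still bears its methyl group. C8 still bears the trifluoromethyl group, and C7 still bears its hydrogen.

Four further bonds change along the chain, and each can be read off the two drawings. C8-C7 rises to a double bond. C3-O6 rises to a double bond. O5-C8 drops to a single bond. C7-C3 drops to a single bond. In the reactant, then, the oxygen that holds the acyl group stands on the carbon with the methyl group, and in the product it stands on the carbon with the trifluoromethyl group. The pyridine ring and the carbonyl oxygen on C4 travel with the acyl group, and none of their bonds appears among those that change.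

A bond's progress is the share made of its change in Wiberg bond order from end to end of the path; the energies, electronic, in the gas phase, at B3LYP-D3(BJ)/def2-SVP, count from the minimum at the reactant end of the path. 15.3 kcal/mol up to the saddle point, +0.1 kcal/mol from end to end of the path. The saddle point has O5-C4 at 1.77 Å (bond order 0.45) and O6-C4 at 1.77 Å (bond order 0.45). At the saddle point the two forming and breaking bonds have come 50% of their way on the mean; its class, 73 steps computed alike, has a median of 50%, with eight of ten from 49% to 51%: this step lies at that median. Cut in two at their median reaction energy, +0.3 kcal/mol, these steps stand so: the half with the lower reaction energies has its saddle points at a median of 50%, the other half at 51%: within a point of each other: in this class the two halves do not part; this step is of the half with the lower reaction energies. Three classes computed alike, in the order of their median reaction energies, each with that median and with the median of how far the bonds have come at its saddle points: 166 steps of the kind an intramolecular Diels-Alder reaction: -36.3 kcal/mol, 35%; 37 steps of the kind a transfer of two hydrogens from formic acid to an imine, drawn as one step: -17.3 kcal/mol, 50%; this step's own class, 73 steps: +0.3 kcal/mol, 50%. Eight of ten or more of the steps of this step's class keep within one point of its median; allow for as much on a next step of the class.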